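`Fc1cc(F)cc([N+:9](=[CH2:7])[CH-:6]/[CH:1]=[CH:3]\[CH3:2])c1`

Bonds to make and break: H2-C7 and H2-C2, in `Fc1cc(F)cc([N+:9](=[CH2:7])[CH-:6]/[CH:1]=[CH:3]\[CH3:2])c1>>Fc1cc(F)cc([N:9]([CH3:7])/[CH:6]=[CH:1]\[CH:3]=[CH2:2])c1`.

As drawn, from left to right, this step is a [1,6] shift of hydrogen from a methyl group, cis to the dipole on the far carbon of the vinyl group, to the methylene end of a vinyl azomethine ylide, giving an N-methyl-1-aminodiene.

Reactant first, `[CH2:7]=[N+:9]([CH-:6]/[CH:1]=[CH:3]\[CH3:2])c1cc(F)cc(F)c1`: a formal positive charge on N9, a formal negative charge on C6, neutral overall. N9 carries three carbon substituents: C7 through a double bond, C6 through a single bond, and a benzene ring with two fluorines, each meta to N9. C7 is a methylene end with two hydrogens. C6 bears one hydrogen and joins C1, and the double bond C3-C1 holds C6 and C2 cis. C2 is the methyl carbon, and H2 is one of its three hydrogens.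

H2-C2 breaks and H2-C7 forms. C2-C3 rises to a double bond, C3-C1 drops to a single bond, C1-C6 rises to a double bond, and N9-C7 drops to a single bond.

That gives `[CH2:2]=[CH:3]/[CH:1]=[CH:6]\[N:9]([CH3:7])c1cc(F)cc(F)c1`. Its N9 is a neutral amine nitrogen bearing C7 as a methyl group, C2 is now a terminal methylene, and N9 and C3 stand cis across C1-C6.

Both barriers count from the reactant at its lowest located minimum, at B3LYP-D3(BJ)/def2-SVP in the gas phase, with geometries and harmonic frequencies of that level; in this class one molecule passes through the saddle point.

No vibration is ever at rest; what all of them keep at absolute zero is the zero-point energy, and its change enters the barrier.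

On this step a correction of -1.4 kcal/mol links the electronic barrier, 4.9 kcal/mol, to the barrier with zero-point energy, 3.5 kcal/mol.

In the 127 steps counted for this class the median correction is -1.6 kcal/mol, four in five from -2.1 kcal/mol to -1.2 kcal/mol; this step's correction lies inside that range.

Once 1.6 kcal/mol was taken off, the electronic barrier came within the margin, 0.5 kcal/mol, of the barrier with zero-point energy in at least four of five counted steps; estimate a further step likewise.

The rule's answer for this step is 3.3 kcal/mol, the calculated barrier 3.5 kcal/mol; they part by 0.2 kcal/mol: inside the margin.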